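Student: How high does the barrier come out when `CCOC(C)(N)O` falls apart into three pieces in one go, and how close can somebody get to it from the drawing alone?

Let us begin with what the forecaster could see, and what not. It had the drawn structures, the list of bonds that change, the level of theory and the medium. It had no energy, no length, no bond order from the calculation. The labelled reaction is `C[C:7](O)([O:9][CH2:8][CH3:5])[NH2:2]>>[H]/[N:2]=[C:7](/C)O.[O:9]=[CH2:8].[CH4:5]`. Read it slowly. C7 carries a methyl group, a hydroxyl group, the amino nitrogen N2 and the ether oxygen O9. O9 is joined to the methylene carbon C8, and C8 to the methyl carbon C5. The hydrogen H2 sits on N2. In the step N2-H2 breaks, C7-O9 breaks and C8-C5 breaks, while C5-H2 forms. The fragments are `[H]/[N:2]=[C:7](/C)O`, `[CH2:8]=[O:9]` and `[CH4:5]`. The six atoms H2, N2, C7, O9, C8 and C5 close a ring at the transition state.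

Now the reasoning from the drawing. The forecaster pictured a push that starts at the nitrogen lone pair, expels O9 from C7 and then expels C5 from C8 while C5 picks up H2. The forecaster argued that a methyl group leaving from a saturated carbon is a costly event. It reasoned that carbon is a poor acceptor for a migrating hydrogen. The forecaster concluded that the barrier should be very high, and that the ring would give only some relief from the cost of plain thermal cleavage of a carbon-carbon bond. For the lengths, the forecaster thought that C7-O9 would be stretched clearly but by a smaller amount than C8-C5, since it saw the departure of O9 as the opening event of the electron flow. The forecaster assumed that C8-C5 would have to be close to rupture for C5 to accept the hydrogen. As to the look of the saddle point, the forecaster judged that the hard bond breaking and the help from the new double bond to nitrogen would balance, so it expected a central transition state.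

Then the calculation, starting with geometry. In the reactant minimum the ether linkage is an ordinary single bond, with C7-O9 measuring 1.44 Å at the reactant end of the path. The optimised saddle point has C7-O9 measuring 2.20 Å at the transition state. On this distance, the forecast of 1.95 Å for C7-O9 is 0.25 Å shorter than the calculated value. The next bond to ask about is the one inside the ethyl group. It starts with C8-C5 measuring 1.53 Å at the reactant end of the path, and the saddle point shows C8-C5 measuring 2.24 Å at the transition state. The forecast of 2.15 Å for C8-C5 is 0.09 Å shorter than the calculated value and counts as a hit. The hydrogen is still close to nitrogen there, with N2-H2 measuring 1.16 Å and C5-H2 measuring 1.56 Å. The structure is a true saddle point with a single imaginary frequency of 740i cm-1, and in that motion C5-H2 makes up 51% of the stretching of the four forming and breaking bonds in the imaginary mode.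

What does this climb cost? A word on conventions: energies are given in electronic energy at ωB97M-V/def2-TZVP//B3LYP-D3(BJ)/def2-SVP in the gas phase, unless something else is named, and a barrier is counted from the minimum at the reactant end of the path. For the step the computed result is a barrier in electronic energy above the minimum at the reactant end of the path at ωB97M-V/def2-TZVP//B3LYP-D3(BJ)/def2-SVP in the gas phase that comes to 76.0 kcal/mol. Regarding that height, the blind forecast of 78.0 kcal/mol for the barrier in electronic energy above the minimum at the reactant end of the path at ωB97M-V/def2-TZVP//B3LYP-D3(BJ)/def2-SVP in the gas phase lies 2.0 kcal/mol over the calculated value and counts as a hit. The three fragments end at a reaction energy in electronic energy between the minima at the two ends of the path at ωB97M-V/def2-TZVP//B3LYP-D3(BJ)/def2-SVP in the gas phase that comes to 19.6 kcal/mol.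

How far has each bond come at the top? For this question, the charges are IAO charges and the bond orders are of Wiberg's kind, in the IAO basis, at B3LYP-D3(BJ)/def2-SVP. Taking the heavy-atom bonds, C7-O9 has covered 84% of the way to its product bond order at the transition state, and C8-C5 has covered 61% of the way to its product bond order. For the two bonds to the hydrogen, N2-H2 has covered 35% of the way to its product bond order, and C5-H2 has covered 28% of the way to its product bond order. Across the ring, the four forming and breaking bonds have made 52% of their change in bond order on average. For the position of the saddle point along the way, the blind forecast that the transition state would be central holds: this is a central transition state.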